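What is the barrier of the step `[CH2:4]=[N+:6]=[N-:5].CCOC(=O)[C:2]#[CH:7]>>CCOC(=O)[C:2]1=[CH:7][N:5]=[N:6][CH2:4]1`, and which numbers can be quoted for its one saddle point?

C2 carries the ethyl ester group and is triple-bonded to C7, which carries one hydrogen. On the other partner, C4 carries two hydrogens and is double-bonded to the central nitrogen N6, which is joined to the terminal nitrogen N5. Two bonds form, C4-C2 and N5-C7, and the product has a five-membered ring of C2, C7, N5, N6 and C4. As drawn in the product, C2-C7 and N6-N5 are double bonds and C4-N6 is a single bond. As drawn, from left to right, this step is a 1,3-dipolar cycloaddition of a diazo compound to an alkyne.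

From the structures, the ester group should make the alkyne a good electrophilic partner for the diazo carbon. The forecaster reasoned that attack at C7 would place negative charge next to the ester. It reasoned that C4 adding to C2 would leave this polarisation unused, and it expected a less stabilised transition state than in the opposite orientation. For the energy of reaction, the forecaster reasoned that two pi bonds would give way to two new single bonds. It judged that the new ring would cost little, and it expected a step that releases much energy.

The setting, unless another is named: electronic energy, ωB97M-V/def2-TZVP//B3LYP-D3(BJ)/def2-SVP, the gas phase, with a barrier measured from the separated molecules. The calculation places the saddle point at a barrier of 12.6 kcal/mol in electronic energy above the separated molecules at ωB97M-V/def2-TZVP//B3LYP-D3(BJ)/def2-SVP in the gas phase. The blind forecast of 15.0 kcal/mol for the barrier in electronic energy above the separated molecules at ωB97M-V/def2-TZVP//B3LYP-D3(BJ)/def2-SVP in the gas phase proved 2.4 kcal/mol too high.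

Zero-point energy comes next, with a barrier of 14.0 kcal/mol in electronic energy with zero-point energy above the separated molecules at ωB97M-V/def2-TZVP//B3LYP-D3(BJ)/def2-SVP in the gas phase. The enthalpy of activation is the heat that must be taken up at constant pressure to bring the separated molecules to the saddle point. This kind of energy brings a barrier of 13.3 kcal/mol in enthalpy above the separated molecules at ωB97M-V/def2-TZVP//B3LYP-D3(BJ)/def2-SVP in the gas phase. Free energy follows, with a barrier of 24.7 kcal/mol in free energy (harmonic, 1 atm) above the separated molecules at ωB97M-V/def2-TZVP//B3LYP-D3(BJ)/def2-SVP in the gas phase. Treating the low modes separately brings a barrier of 25.5 kcal/mol in free energy (low modes after Grimme, 1 atm) above the separated molecules at ωB97M-V/def2-TZVP//B3LYP-D3(BJ)/def2-SVP in the gas phase. The other standard state, with harmonic modes, brings a barrier of 22.9 kcal/mol in free energy (harmonic, 1 M) above the separated molecules at ωB97M-V/def2-TZVP//B3LYP-D3(BJ)/def2-SVP in the gas phase. With both changes in place, the calculation arrives at a barrier of 23.6 kcal/mol in free energy (low modes after Grimme, 1 M) above the separated molecules at ωB97M-V/def2-TZVP//B3LYP-D3(BJ)/def2-SVP in the gas phase.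

The calculation ends the path with a reaction energy that comes to -58.7 kcal/mol in electronic energy between the minima at the two ends of the path at ωB97M-V/def2-TZVP//B3LYP-D3(BJ)/def2-SVP in the gas phase. The same path shows a reaction energy that comes to -54.9 kcal/mol in electronic energy between the minima at the two ends of the path at B3LYP-D3(BJ)/def2-SVP in the gas phase. The two sides show a reaction energy that comes to -62.0 kcal/mol in electronic energy between the separate, relaxed molecules of the two sides at ωB97M-V/def2-TZVP//B3LYP-D3(BJ)/def2-SVP in the gas phase. The blind forecast of -51.0 kcal/mol for the reaction energy in electronic energy between the separate, relaxed molecules of the two sides at ωB97M-V/def2-TZVP//B3LYP-D3(BJ)/def2-SVP in the gas phase proved 11.0 kcal/mol too high.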